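On seeing `c1cc([C@H:3]([O:6][CH:4]=[CH2:9])[CH:5]=[CH2:1])co1`, the forecaster thought of one continuous reorganisation inside a cyclic array of the reacting atoms. What the drawn structures demand is plain. O6-C3 breaks and C9-C1 forms. C4-O6 rises to a double bond and C3-C5 rises to a double bond, while C9-C4 drops to a single bond and C5-C1 drops to a single bond. The product is the aldehyde `c1cc(/[CH:3]=[CH:5]/[CH2:1][CH2:9][CH:4]=[O:6])co1`, in which the furan ring stands next to the alkene carbon C3.

What would the furan ring do to the saddle point? The forecaster reasoned that any positive or radical character growing on C3 would be spread into the ring. It reasoned further that the alkene of the product would be conjugated with the furan, so that the reaction should release a good deal of energy. Both effects were expected to ease the climb and to let the breaking of the carbon-oxygen bond run ahead of the making of the carbon-carbon bond.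

How would that show in the geometry? The forecaster expected the carbon-oxygen bond to be clearly stretched at the saddle point. The new carbon-carbon contact was expected to be still long, though the unsubstituted terminal carbons should meet nothing in their way.

How high would the climb be, and where would its top lie? The forecaster argued that the energy released and the help from the ring should be weighed against the cost of breaking a strong bond in a pericyclic process. It reasoned that the barrier should therefore come out somewhat under that of the parent ether. With one bond advanced and the other only partly made, the forecaster judged that the transition state would be central.

Now to the optimised saddle point, where the reacting atoms form a ring of six atoms in a chair. It carries a single imaginary frequency of 337i cm-1, and the path has a single stage.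

The breaking bond is the one to ask about at the start. The path begins from an O6-C3 distance of 1.43 Å at the reactant end of the path, and the saddle point has an O6-C3 distance of 1.96 Å at the transition state. On this length, the forecast of 2.02 Å for O6-C3 is 0.06 Å longer than the calculated value and counts as a hit.

Next comes the bond between the two terminal carbons. The chair structure shows a C9-C1 distance of 2.53 Å, on the way to a C9-C1 distance of 1.54 Å at the product end of the path. The blind forecast of 2.30 Å for C9-C1 at the transition state is 0.23 Å shorter than the calculated value.

How do the two stretches share the motion across the top? In the computed mode, O6-C3 makes up 53% of the stretching of the two forming and breaking bonds in the imaginary mode, and C9-C1 makes up 47% of the stretching of the two forming and breaking bonds in the imaginary mode.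

How far has each bond come electronically? A convention is needed here: by bond order is meant the Wiberg bond order in the IAO basis, by charge the IAO charge, at B3LYP-D3(BJ)/def2-SVP. The analysis finds O6-C3 with a bond order of 0.39 at the transition state and C9-C1 with a bond order of 0.23. Put as progress, O6-C3 has covered 57% of the way to its product bond order, whereas C9-C1 has covered 23% of the way to its product bond order. The four bonds that only change their order stand between their drawn values: C4-O6 with a bond order of 1.37, C3-C5 with a bond order of 1.29 and C9-C4 with a bond order of 1.57, and then C5-C1 with a bond order of 1.64. The oxygen carries -0.34 e on O6 at the reactant end of the path and -0.44 e on O6 at the transition state.

Where, then, does the saddle point stand between the two ends? For the pair of bonds, on average the two forming and breaking bonds stand at 40% of their change in bond order, and the structure has a synchronicity of 0.58 at the transition state. Regarding its position, the blind forecast that the transition state would be central holds: the saddle point is central.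

What remains is the energy. For everything below, the level is ωB97M-V/def2-TZVP//B3LYP-D3(BJ)/def2-SVP in the gas phase and the energies are given in electronic energy, unless something else is named; a barrier is counted from the reactant at its lowest located minimum. The rearrangement comes with a reaction energy of -21.1 kcal/mol in electronic energy between the separate, relaxed molecules of the two sides at ωB97M-V/def2-TZVP//B3LYP-D3(BJ)/def2-SVP in the gas phase. A continuum around the molecule has its effect as well: going from the gas phase to the SMD (solvation model based on density) continuum model of toluene at B3LYP-D3(BJ)/def2-SVP, in electronic energy, lowers the barrier, counted from the reactant at its lowest located minimum, by 1.7 kcal/mol. In the other medium, going from the gas phase to the SMD (solvation model based on density) continuum model of acetonitrile at B3LYP-D3(BJ)/def2-SVP, in electronic energy, lowers the barrier, counted from the reactant at its lowest located minimum, by 2.6 kcal/mol.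

How high is the climb itself? The geometry's own functional gives a barrier in electronic energy above the reactant at its lowest located minimum at B3LYP-D3(BJ)/def2-SVP in the gas phase that comes to 22.7 kcal/mol. Single points on the same geometries give a barrier in electronic energy above the reactant at its lowest located minimum at M06-2X/6-311+G(d,p)//B3LYP-D3(BJ)/def2-SVP in the gas phase that comes to 30.0 kcal/mol. The reference treatment arrives at a barrier in electronic energy above the reactant at its lowest located minimum at ωB97M-V/def2-TZVP//B3LYP-D3(BJ)/def2-SVP in the gas phase that comes to 29.4 kcal/mol. Against that number, the blind forecast of 24.0 kcal/mol for the barrier in electronic energy above the reactant at its lowest located minimum at ωB97M-V/def2-TZVP//B3LYP-D3(BJ)/def2-SVP in the gas phase lies 5.4 kcal/mol under the calculated value.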